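`F[C:8]([CH:9]=[CH2:7])=[CH2:4].Brc1ccc(C[CH:5]=[O:6])cc1`

The ring in which the bonds change holds six reacting atoms at the saddle point: C4, C8, C9, C7, C5 and O6, taken in order around it. The step as drawn is `F[C:8]([CH:9]=[CH2:7])=[CH2:4].Brc1ccc(C[CH:5]=[O:6])cc1>>F[C:8]1=[CH:9][CH2:7][C@@H:5](Cc2ccc(Br)cc2)[O:6][CH2:4]1`. The step drawn here, read from left to right, is a hetero-Diels-Alder reaction of a diene with a heterodienophile. On the left stand the diene, `[CH2:7]=[CH:9][C:8](=[CH2:4])F`, with its fluorine on C8, and an aldehyde, `[O:6]=[CH:5]Cc1ccc(Br)cc1`, whose carbonyl group is made up of C5 and O6. The two methylene ends of the diene are C4 and C7. C7 bonds to the carbonyl carbon C5 and C4 bonds to the carbonyl oxygen O6, so two new bonds form: C7-C5 and C4-O6. C5-O6, C7-C9 and C8-C4 each drop to a single bond, and C9-C8 rises to a double bond. The product, `F[C:8]1=[CH:9][CH2:7][C@@H:5](Cc2ccc(Br)cc2)[O:6][CH2:4]1`, is a six-membered ring containing one oxygen, with the fluorine on C8 and the bromobenzyl group on C5. The transition state between the two sides is endo.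

The saddle point and the minima on both sides were optimised at B3LYP-D3(BJ)/def2-SVP in the gas phase. Every other level in this discussion is a single point on those geometries. Two questions are open. How high is the barrier to closing this ring at each level, and how far does the number differ from one level to the next? And what does the reaction energy come to at each of them?

For the numbers that follow, unless the sentence names something else, read every energy as electronic energy at B3LYP-D3(BJ)/def2-SVP in the gas phase and every barrier as measured from the separated molecules. The level of the optimisation comes first. The step has a 19.7 kcal/mol barrier above the separated molecules, in electronic energy at B3LYP-D3(BJ)/def2-SVP in the gas phase. For the passage from left to right, the calculation finds a reaction energy that comes to -27.1 kcal/mol between the separate, relaxed molecules of the two sides, in electronic energy at B3LYP-D3(BJ)/def2-SVP in the gas phase. How much does the dispersion term contribute to that barrier? At B3LYP-D3(BJ)/def2-SVP, in electronic energy, the D3(BJ) dispersion term lowers the barrier, counted from the separated molecules, by 11.5 kcal/mol.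

The first single point keeps the basis set of the optimisation and leaves out the dispersion term. Here the step has a 31.2 kcal/mol barrier above the separated molecules, in electronic energy at B3LYP/def2-SVP//B3LYP-D3(BJ)/def2-SVP in the gas phase. Beside it stands a reaction energy that comes to -20.9 kcal/mol between the separate, relaxed molecules of the two sides, in electronic energy at B3LYP/def2-SVP//B3LYP-D3(BJ)/def2-SVP in the gas phase.

The next single point changes the basis set. This one returns a 30.5 kcal/mol barrier above the separated molecules, in electronic energy at B3LYP/6-31G(d)//B3LYP-D3(BJ)/def2-SVP in the gas phase. For the two sides it returns a reaction energy that comes to -20.7 kcal/mol between the separate, relaxed molecules of the two sides, in electronic energy at B3LYP/6-31G(d)//B3LYP-D3(BJ)/def2-SVP in the gas phase. Set against B3LYP-D3(BJ)/def2-SVP, B3LYP/6-31G(d)//B3LYP-D3(BJ)/def2-SVP raises the barrier, counted from the separated molecules, by 10.8 kcal/mol; both barriers are in electronic energy in the gas phase.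

The last single point has another functional and another basis set. It assigns the saddle point a 28.4 kcal/mol barrier above the separated molecules, in electronic energy at ωB97X-D/def2-TZVP//B3LYP-D3(BJ)/def2-SVP in the gas phase. The two sides are separated by a reaction energy that comes to -26.2 kcal/mol between the separate, relaxed molecules of the two sides, in electronic energy at ωB97X-D/def2-TZVP//B3LYP-D3(BJ)/def2-SVP in the gas phase. Set against B3LYP-D3(BJ)/def2-SVP, ωB97X-D/def2-TZVP//B3LYP-D3(BJ)/def2-SVP raises the barrier, counted from the separated molecules, by 8.7 kcal/mol; both barriers are in electronic energy in the gas phase.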